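Question: how high is the barrier for the loss of methane from `[H]/N=[C:3](\[CH3:5])[NH:6]C(C)(C)C=C`, and what does the transition state of this step look like?

The forecaster pictured a concerted four-centre elimination on seeing these structures. In the reactant, H6 sits on N6, and N6 carries a tertiary carbon bearing two methyl groups and a vinyl group. C3 is bonded to N6, to the methyl carbon C5 and to a second nitrogen that carries its own hydrogen. Two bonds break, N6-H6 and C5-C3, and one forms, C5-H6, which gives methane. N6-C3 rises to a double bond in the cumulated nitrogen-carbon-nitrogen chain of `C=CC(C)(C)[N:6]=[C:3]=N`. The reacting atoms N6, C3, C5 and H6 form a ring of four atoms at the transition state.

The forecaster reasoned that the hydrogen would have to bridge two atoms attached to the same central carbon. It argued that a strong carbon-carbon single bond would have to break with no radical or ionic stabilization available. The forecaster judged that the groups would help only marginally. It thought that the methyl carbon would be a poor hydrogen acceptor. From these arguments the forecaster inferred a figure for the barrier. The forecaster reasoned that the products would lie above the reactant and that C5-C3 would have to be substantially broken for the cumulated chain to form. It concluded that the transition state would be late, with N6-H6 stretched well past its normal length and C5-H6 fairly advanced.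

Now the calculation. It locates a saddle point with a single imaginary frequency of 2092i cm-1, and the path runs in one stage. The motion in that mode divides as follows: C5-H6 makes up 61% of the stretching of the three forming and breaking bonds in the imaginary mode, N6-H6 makes up 38% of the stretching of the three forming and breaking bonds in the imaginary mode, and C5-C3 makes up 0% of the stretching of the three forming and breaking bonds in the imaginary mode.

Take the bond that H6 leaves. The optimised reactant has N6-H6 measuring 1.01 Å at the reactant end of the path, and the saddle point has N6-H6 measuring 1.28 Å at the transition state. The forecast of 1.30 Å for N6-H6 is 0.02 Å longer than the calculated value and counts as a hit.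

Next comes the bond that H6 joins. The methane end has C5-H6 measuring 1.10 Å at the product end of the path, and the saddle point has C5-H6 measuring 1.44 Å at the transition state. The forecast of 1.50 Å for C5-H6 is 0.06 Å longer than the calculated value and counts as a hit.

The carbon-carbon bond remains. Its two values are C5-C3 measuring 1.52 Å at the reactant end of the path and C5-C3 measuring 2.11 Å at the transition state.

Lengths alone leave open how far each bond has come, so bond orders and charges are the next thing to read. Bond orders are Wiberg bond orders in the IAO basis and charges are IAO charges, at B3LYP-D3(BJ)/def2-SVP. The saddle point has a bond order of 0.33 for C5-H6 at the transition state and a bond order of 0.43 for N6-H6. In the heavy-atom frame it has a bond order of 0.35 for C5-C3 and a bond order of 1.50 for N6-C3. For the methyl carbon the path starts from C5 with a charge of -0.42 e at the reactant end of the path and reaches C5 with a charge of -0.65 e at the transition state. For the migrating hydrogen the same two points give H6 with a charge of 0.24 e at the reactant end of the path and H6 with a charge of 0.29 e at the transition state.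

Progress along each bond can now be stated. C5-H6 stands at 34% of its change in bond order, N6-H6 stands at 53% of its change in bond order, and C5-C3 stands at 65% of its change in bond order. At the transition state, C5-H6 is less advanced than C5-C3. On average the three forming and breaking bonds stand at 50% of their change in bond order at the transition state. The blind forecast that the transition state would be late does not hold: the transition state is central.

The energies close the answer. The level is ωB97M-V/def2-TZVP//B3LYP-D3(BJ)/def2-SVP in the gas phase and the energies are given in electronic energy, unless something else is named; a barrier is counted from the minimum at the reactant end of the path. The step comes with a 16.5 kcal/mol reaction energy in electronic energy between the minima at the two ends of the path at ωB97M-V/def2-TZVP//B3LYP-D3(BJ)/def2-SVP in the gas phase. With the saddle point and the minima on both sides kept as optimised at B3LYP-D3(BJ)/def2-SVP, the barrier in electronic energy above the minimum at the reactant end of the path in the gas phase comes to 89.9 kcal/mol at B3LYP-D3(BJ)/def2-SVP, 93.7 kcal/mol at M06-2X/def2-TZVP and 94.0 kcal/mol at ωB97M-V/def2-TZVP. The blind forecast of 77.0 kcal/mol for the barrier in electronic energy above the minimum at the reactant end of the path at ωB97M-V/def2-TZVP//B3LYP-D3(BJ)/def2-SVP in the gas phase lies 17.0 kcal/mol under the calculated value.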